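Look at what sits on or next to the reacting atoms in this step: `C[C:3](=[CH:2]N)[CH3:9].C[C:6](C)=[NH:8]>>C[C:6](C)([NH2:8])[CH:2](N)[C:3](C)=[CH2:9]`. The steps of its class are taken from two public data sets and computed anew: those in which the same pattern of bonds between the same elements forms, breaks and changes in order. What is the molecule on the left? It is an enamine. C2 carries one hydrogen and an amino group and is doubly bonded to C3. C3 carries two methyl groups, and one of them is C9 with its three hydrogens, among them H9. And the molecule beside it? It is an imine. C6 carries two methyl groups and is doubly bonded to N8, and N8 carries one hydrogen. Neither molecule has a ring or a formal charge.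

Which bonds have to change? Between the two molecules, C6-C2 forms, a new carbon-carbon bond. H9 changes partner: C9-H9 breaks and N8-H9 forms. Three other bonds keep their atoms and change order: C3-C2 drops to a single bond, C9-C3 rises to a double bond, and C6-N8 drops to a single bond. The amino group on C2, the methyl group on C3 that is not C9, and the two methyl groups on C6 stay as they are through the step. Which atoms make up the ring at the saddle point? C2, C3, C9, H9, N8 and C6, a ring of six atoms. And what is new in the product, `[CH2:9]=[C:3](C)[CH:2](N)[C:6](C)(C)[NH2:8]`? C2 now bears two carbon neighbours, C6 and C3, beside its amino group and its hydrogen; C6 bears the amino group of N8, which holds the former H9; C3 bears the methylene end C9.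

Electronic energies in the gas phase, barriers from the separated molecules; both levels on geometries from B3LYP-D3(BJ)/def2-SVP. Between B3LYP/def2-SVP and B3LYP-D3(BJ)/def2-SVP this step's barrier moves by -9.8 kcal/mol: from 35.3 kcal/mol to 25.5 kcal/mol. The class's own record, 52 steps computed alike: a median move of -6.9 kcal/mol, eight of ten from -8.7 kcal/mol to -5.7 kcal/mol: this step lies under the lower end of that span. Add the class's median to a barrier at B3LYP/def2-SVP: in eight of ten or more of these steps the sum lay within 1.8 kcal/mol of the barrier at B3LYP-D3(BJ)/def2-SVP; on a next step of the class allow for as much. For this step the sum is 28.4 kcal/mol and the barrier at B3LYP-D3(BJ)/def2-SVP 25.5 kcal/mol: 2.9 kcal/mol apart, outside the allowance; with nothing added the two barriers lie 9.8 kcal/mol apart; this step is one of the 52 steps counted.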